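In `C[C:7](C)([CH2:5]C1CCCC1)[N+:6](=[O:11])[O-:4]>>C[C:7](C)=[CH:5]C1CCCC1.[N:6](=[O:11])[OH:4]`, C7-N6 breaks, H5-C5 breaks and H5-O4 forms. In `C[C:7](CC1CCCC1)([CH3:2])[N+:6](=[O:11])[O-:4]>>C[C:7](CC1CCCC1)=[CH2:2].[N:6](=[O:11])[OH:4]`, C7-N6 breaks, H2-C2 breaks and H2-O4 forms. The reactant is one and the same molecule, `CC(C)(CC1CCCC1)[N+](=O)[O-]`, and the two drawings differ only in the labels they place on it.

Read the reactant atom by atom. C7 carries N6, two methyl groups and the methylene carbon C5, and C5 in turn carries the ring. N6 bears a formal positive charge. It holds two oxygens: O4 is drawn with a formal negative charge and O11 with a double bond. Both paths use O4 to take up a hydrogen, and both carry N6, O4 and O11 away in one small product.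

Where, then, does the fork lie? It lies in the carbon that gives up its hydrogen. The methylene hydrogen path takes H5 from C5, and C5-C7 rises to a double bond, with the ring staying on C5. The methyl hydrogen path takes H2 from C2, one of the two methyl carbons on C7, and C2-C7 rises to a double bond, leaving a methylene end at C2. Three questions are open. How far has each path come at its transition state? What barrier does each path have? Can the two barriers be told apart?

Start with the position of the saddle points along their paths. The bond orders are of Wiberg's kind, in the IAO basis and the charges are IAO charges, at B3LYP-D3(BJ)/def2-SVP. Measured in this way, the transition state is late in both paths.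

Take the methylene hydrogen path next: how do its breaking carbon-nitrogen bond and its forming oxygen-hydrogen bond stand against each other? C7-N6 is further along than H5-O4 at the transition state of the methylene hydrogen path.

Now the height of each saddle point. Energies are given in electronic energy at ωB97M-V/def2-TZVP//B3LYP-D3(BJ)/def2-SVP in the gas phase and a barrier is counted from the reactant at its lowest located minimum, unless something else is named. For the two paths, the barrier in electronic energy above the reactant at its lowest located minimum at ωB97M-V/def2-TZVP//B3LYP-D3(BJ)/def2-SVP in the gas phase on the methyl hydrogen path, 45.2 kcal/mol, and that on the methylene hydrogen path, 45.6 kcal/mol, are about the same.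

Can these two barriers be told apart? The barrier in electronic energy above the reactant at its lowest located minimum at ωB97M-V/def2-TZVP//B3LYP-D3(BJ)/def2-SVP in the gas phase of the methylene hydrogen path and that of the methyl hydrogen path lie 0.4 kcal/mol apart, which counts as about the same. On the choice between the two, the methyl hydrogen path and the methylene hydrogen path lie too close to name a winner.

What do the two transition states look like when they are laid beside each other? Set side by side at their saddle points, the two paths are about the same in the mean share of their change in bond order that the three forming and breaking bonds have made, the charge on C7, the charge on N6, the charge on O4 and the synchronicity, all at the transition state.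

That leaves the atoms where the paths part company: the hydrogen in transit and the carbon it is leaving. The methyl hydrogen path shows 0.28 e on H2 at the transition state of the methyl hydrogen path and -0.44 e on C2. The methylene hydrogen path shows 0.28 e on H5 at the transition state of the methylene hydrogen path and -0.29 e on C5.

And what of the two product sides, each with its own alkene and the shared small molecule? The reaction energy in electronic energy between the separate, relaxed molecules of the two sides at ωB97M-V/def2-TZVP//B3LYP-D3(BJ)/def2-SVP in the gas phase on the methyl hydrogen path, 23.2 kcal/mol, and that on the methylene hydrogen path, 22.3 kcal/mol, are about the same.

One comparison of the two barriers remains: the barrier in electronic energy above the reactant at its lowest located minimum at B3LYP-D3(BJ)/def2-SVP in the gas phase on the methyl hydrogen path, 42.9 kcal/mol, and that on the methylene hydrogen path, 42.8 kcal/mol, are about the same.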